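`C[C:6](=[O:3])[C@@H:2](c1ccncc1)[SiH3:8]>>C/[C:6]([O:3][SiH3:8])=[CH:2]\c1ccncc1`

`C[C:6](=[O:3])[C@@H:2](CC#N)[SiH3:8]>>C/[C:6]([O:3][SiH3:8])=[CH:2]\CC#N`

One class holds both reactions shown: taken from left to right as drawn, either one is a 1,3-shift of a silyl group from carbon to oxygen.

Common to the 4-pyridyl member and the cyanomethyl member is the reacting chain of O3, C6 and C2, with the silyl silicon Si8 as the atom that changes partner. On the left-hand side of each reaction stands a methyl ketone: C6 is the carbonyl carbon, O3 its oxygen, and C2, the neighbouring carbon, bears Si8, one hydrogen and the varied group. On the right-hand side stands a silyl enol ether, in which Si8 is bonded to O3 and C2 is an alkene carbon. The Si8-O3 bond forms and the Si8-C2 bond breaks. C2-C6 rises to a double bond, and C6-O3 drops to a single bond. The one group that is changed is the substituent on C2. In the 4-pyridyl member it is a pyridine ring, joined to C2 through the ring carbon opposite the ring nitrogen. In the cyanomethyl member it is a methylene carbon that carries a cyano group. On both sides of each reaction this group stands directly on C2, an atom whose bonds change, and the ring nitrogen and the cyano group lie further off.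

The four numbers rest on the structures optimised at B3LYP-D3(BJ)/def2-SVP; the reaction energies compared are electronic ones, for the gas phase; right-hand side less left-hand side, taken between the reactant and the product, each at its lowest located minimum: that is either member's reaction energy; a difference of 1.0 kcal/mol or less is too close to call; above that, the lower reaction energy is the more negative or less positive one.

For the reaction energy at B3LYP/def2-SVP the calculation returns -10.6 kcal/mol for the 4-pyridyl member and -8.0 kcal/mol for the cyanomethyl member; the two differ by 2.6 kcal/mol, with the 4-pyridyl member the lower.

The 4-pyridyl member has a reaction energy of -8.5 kcal/mol at B3LYP-D3(BJ)/def2-SVP, the cyanomethyl member one of -6.0 kcal/mol: the 4-pyridyl member is lower in reaction energy by 2.5 kcal/mol.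

Run the cyanomethyl member's reaction forwards and the 4-pyridyl member's backwards, on paper: the energy of that exchange is the cyanomethyl member's reaction energy less the 4-pyridyl member's.

The shifts from B3LYP/def2-SVP to B3LYP-D3(BJ)/def2-SVP are +2.1 kcal/mol (the 4-pyridyl member) and +2.0 kcal/mol (the cyanomethyl member); the difference was +2.6 kcal/mol and becomes +2.5 kcal/mol: a change of 0.1 kcal/mol.

For this class the count runs over 196 pairs, which draw on 185 reactions: signs aside, the median is 1.4 kcal/mol for a reaction energy's shift and 0.6 kcal/mol for a difference's change, and 1.4 kcal/mol bounds the change in eight pairs out of ten; a lower member is named at B3LYP/def2-SVP in 156 pairs; at B3LYP-D3(BJ)/def2-SVP that member stays lower in 135, gives way in none, and the call is too close in 21; this pair was itself counted.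

On a further pair from this class, the difference at B3LYP-D3(BJ)/def2-SVP can be put equal to the one at B3LYP/def2-SVP, a rule that is off by 1.4 kcal/mol or less eight times out of ten; of the 156 ranked pairs the ranking survives in 135; the 0.6 kcal/mol of a difference compares with 1.4 kcal/mol for a reaction energy on its own: at least double; agreement between the two settings is counted; the accuracy of either level is a separate matter.

In this pair the difference changes by 0.1 kcal/mol, within the rule's 1.4 kcal/mol; the 4-pyridyl member stays the lower member, at B3LYP/def2-SVP and at B3LYP-D3(BJ)/def2-SVP.

How often such an estimate holds was counted on some computed cases of the class; for further cases it may hold less often.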